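In the diene `CO[C:2]([CH:6]=[CH2:1])=[CH2:5]` a methoxy group sits on C2, one of the two inner carbons; the outer carbons C1 and C5 are both unsubstituted methylene ends, and C6 carries only a hydrogen. In the alkene `C/[CH:3]=[CH:8]/C#N` the two reacting carbons are each substituted: C3 bears a methyl group and C8 bears a cyano group, the two groups standing on opposite sides of the double bond as drawn. The product `CO[C:2]1=[CH:6][CH2:1][C@H:8](C#N)[C@@H:3](C)[CH2:5]1` is a six-membered carbocycle in which the cyano-bearing carbon is joined to C1 and the methyl-bearing carbon to C5. Two new bonds are therefore needed: C1-C8 forms and C5-C3 forms. Within the diene, C1-C6 drops to a single bond and C2-C5 drops to a single bond, while C6-C2 rises to a double bond, so that the methoxy group ends up on a ring double bond. In the alkene, C8-C3 drops to a single bond, and the methyl and cyano groups become substituents on neighbouring ring carbons.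

At the saddle point the reacting atoms form a ring of six atoms, and the arrangement found is the exo one. The saddle point and the minima on both sides were optimised at B3LYP-D3(BJ)/def2-SVP in the gas phase; every other level enters as a single-point energy on those structures. Two questions are open. By how much does the barrier of this step differ when another level is applied to these structures? And how high is the barrier at each level?

The convention comes before any energy: barriers are counted from the separated molecules; unless something else is named they are given in electronic energy, in the gas phase, at B3LYP-D3(BJ)/def2-SVP. The shifts are taken in the order of the level names. According to the calculation, going from B3LYP-D3(BJ)/def2-SVP to PBE0-D3(BJ)/def2-SVP//B3LYP-D3(BJ)/def2-SVP, in electronic energy in the gas phase, lowers the barrier, counted from the separated molecules, by 2.0 kcal/mol. With the next level, going from B3LYP-D3(BJ)/def2-SVP to M06-2X/def2-TZVP//B3LYP-D3(BJ)/def2-SVP, in electronic energy in the gas phase, raises the barrier, counted from the separated molecules, by 5.8 kcal/mol. Two range-separated levels remain. For one of them, going from B3LYP-D3(BJ)/def2-SVP to ωB97X-D/def2-TZVP//B3LYP-D3(BJ)/def2-SVP, in electronic energy in the gas phase, raises the barrier, counted from the separated molecules, by 6.8 kcal/mol. For the other, going from B3LYP-D3(BJ)/def2-SVP to ωB97M-V/def2-TZVP//B3LYP-D3(BJ)/def2-SVP, in electronic energy in the gas phase, raises the barrier, counted from the separated molecules, by 6.8 kcal/mol.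

The barriers themselves come next. On the energy surface of the geometries the step has a 14.7 kcal/mol barrier in electronic energy above the separated molecules at B3LYP-D3(BJ)/def2-SVP in the gas phase. The single points then yield a 12.7 kcal/mol barrier in electronic energy above the separated molecules at PBE0-D3(BJ)/def2-SVP//B3LYP-D3(BJ)/def2-SVP in the gas phase. Next stands a 20.5 kcal/mol barrier in electronic energy above the separated molecules at M06-2X/def2-TZVP//B3LYP-D3(BJ)/def2-SVP in the gas phase. The computed value after that is a 21.5 kcal/mol barrier in electronic energy above the separated molecules at ωB97X-D/def2-TZVP//B3LYP-D3(BJ)/def2-SVP in the gas phase. The series closes with a 21.4 kcal/mol barrier in electronic energy above the separated molecules at ωB97M-V/def2-TZVP//B3LYP-D3(BJ)/def2-SVP in the gas phase.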